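`CO[C:9](=[CH2:1])[O:3][CH2:2][C:6]#[C:7]c1ccc(F)cc1`

C1-C7 has to form and O3-C2 has to break in `CO[C:9](=[CH2:1])[O:3][CH2:2][C:6]#[C:7]c1ccc(F)cc1>>CO[C:9]([CH2:1][C:7](c1ccc(F)cc1)=[C:6]=[CH2:2])=[O:3]`. On the left, C1 is the methylene end of a carbon-carbon double bond to C9, and C9 carries a methoxy group and O3. O3 is bonded to the methylene carbon C2, C2 is bonded to C6, C6-C7 is a triple bond, and C7 bears the fluorophenyl ring. On the right, C9 is the carbon of a methyl ester, and C7, C6 and C2 make up the allene. To get there, C1-C9 drops to a single bond, C9-O3 rises to a double bond, C2-C6 rises to a double bond and C6-C7 drops to a double bond. As drawn, from left to right, this step is a propargyl Claisen-type [3,3]-sigmatropic rearrangement to an allene.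

At the saddle point, C1, C9, O3, C2, C6 and C7 form a ring of six atoms. That saddle point and the minima on both sides were optimised at B3LYP-D3(BJ)/def2-SVP, and every other level here is a single point on those structures. What I want to know is plain: how high is the barrier at the geometry's own level, what do the other levels give, and how far apart are those numbers?

For a start, here the level is B3LYP-D3(BJ)/def2-SVP in the gas phase, energies are told in electronic energy and a barrier is measured from the reactant at its lowest located minimum, save where something else is named. The step has to pass a barrier of 20.7 kcal/mol in electronic energy above the reactant at its lowest located minimum at B3LYP-D3(BJ)/def2-SVP in the gas phase. The first single point gives a barrier of 19.7 kcal/mol in electronic energy above the reactant at its lowest located minimum at B3LYP-D3(BJ)/def2-TZVP//B3LYP-D3(BJ)/def2-SVP in the gas phase. The second brings a barrier of 25.9 kcal/mol in electronic energy above the reactant at its lowest located minimum at M06-2X/6-31G(d)//B3LYP-D3(BJ)/def2-SVP in the gas phase. The third comes out at a barrier of 27.5 kcal/mol in electronic energy above the reactant at its lowest located minimum at M06-2X/def2-TZVP//B3LYP-D3(BJ)/def2-SVP in the gas phase.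

Now the product end of the step, with the levels in the same order. The geometry's own level has a reaction energy that comes to -40.7 kcal/mol in electronic energy between the reactant and the product, each at its lowest located minimum at B3LYP-D3(BJ)/def2-SVP in the gas phase. The first single point yields a reaction energy that comes to -39.7 kcal/mol in electronic energy between the reactant and the product, each at its lowest located minimum at B3LYP-D3(BJ)/def2-TZVP//B3LYP-D3(BJ)/def2-SVP in the gas phase. Next stands a reaction energy that comes to -38.6 kcal/mol in electronic energy between the reactant and the product, each at its lowest located minimum at M06-2X/6-31G(d)//B3LYP-D3(BJ)/def2-SVP in the gas phase. The third single point has a reaction energy that comes to -36.1 kcal/mol in electronic energy between the reactant and the product, each at its lowest located minimum at M06-2X/def2-TZVP//B3LYP-D3(BJ)/def2-SVP in the gas phase.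

What remains is the gap in the barrier to the geometry's own level, again in the same order. Going from B3LYP-D3(BJ)/def2-SVP to M06-2X/6-31G(d)//B3LYP-D3(BJ)/def2-SVP, in electronic energy in the gas phase, raises the barrier, counted from the reactant at its lowest located minimum, by 5.2 kcal/mol. In the same way, going from B3LYP-D3(BJ)/def2-SVP to M06-2X/def2-TZVP//B3LYP-D3(BJ)/def2-SVP, in electronic energy in the gas phase, raises the barrier, counted from the reactant at its lowest located minimum, by 6.8 kcal/mol.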